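The forecaster's first thought, on seeing `CC(=O)O[C:9]1=[C:2](C)[CH2:3][S:8](=O)(=O)[CH2:4]1` next to `CC(=O)O[C:9]([C:2](C)=[CH2:3])=[CH2:4]` and `O=[S:8]=O`, is that the ring should let its sulfur dioxide go in a single motion. Let us put the atoms on the board so that we all mean the same thing. The reactant is a five-membered ring: S8, the two methylene carbons C3 and C4, and the two alkene carbons C2 and C9. C2 carries a methyl group, C9 carries the acetoxy group through its oxygen. On the way to the products C3-S8 breaks and C4-S8 breaks. C3-C2 rises to a double bond, and so does C9-C4, while C2-C9 drops to a single bond. What remains is an open diene with two methylene ends, plus the small sulfur fragment.

Now the reasoning from the structures alone. The forecaster reasoned that two carbon-sulfur bonds would have to stretch before the new double bonds could pay anything back. It expected the barrier to come from that delay. It thought that the methyl group and the ester oxygen would both stabilise the developing diene, and it expected them to trim the barrier a little against the bare ring.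

On the two breaking bonds, the forecaster argued that the acetoxy oxygen on C9 would act as a donor right next to C4. It reasoned that loosening at C4 should therefore be better supported than loosening at C3, which has only the methylated C2 beside it. From this it expected C4-S8 to be the longer of the two distances at the saddle point, with both stretched beyond a single bond and neither severed.

On the look of the transition state, the forecaster pictured the carbon-sulfur distances somewhere between bonded and dissociated. It expected the saddle point to lie in the middle of the path. It thought that a reaction with little free energy to gain or to pay would go with such a position.

So much for the whiteboard guesswork; we now go through the calculation, geometry before energy. We start from the ring itself, where the optimised structure has a C3-S8 distance of 1.84 Å at the reactant end of the path and a C4-S8 distance of 1.84 Å. We then ask where the methyl side stands at the top of the path, and there we find a C3-S8 distance of 2.24 Å at the transition state. On that distance, the forecast of 2.30 Å for C3-S8 was 0.06 Å too long, which counts as a hit. Next we look across the ring to the acetoxy side, which shows a C4-S8 distance of 2.38 Å. The forecast of 2.48 Å for C4-S8 was 0.10 Å too long, which counts as a hit.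

Distances are one way to read a saddle point; the other is to ask what has become of the bonding. A word on terms before we do that: by bond order is meant the Wiberg bond order in the IAO basis, by charge the IAO charge, at B3LYP-D3(BJ)/def2-SVP. In the carbon-sulfur pair we have a C3-S8 bond order of 0.39 at the transition state and a C4-S8 bond order of 0.32. The carbon skeleton is caught between its two drawings, with a C3-C2 bond order of 1.34, a C9-C4 bond order of 1.37 and a C2-C9 bond order of 1.40. Expressed as progress, C3-S8 stands at 51% of its change in bond order, and C4-S8 stands at 58% of its change in bond order. For the pair as a whole, the two breaking bonds have made 55% of their change in bond order on average. We also note a synchronicity of 0.94 at the transition state, and along the path the bonds change in one stage. As to the place of the saddle point on the path, the blind forecast that the transition state would be central holds: the transition state is central.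

The sulfur deserves a glance as well, because it is the atom that leaves. It carries a charge of 1.92 e on S8 at the reactant end of the path and then a charge of 1.52 e on S8 at the transition state.

That leaves the energies, and we need a convention for them: barriers are counted from the reactant at its lowest located minimum; unless something else is named they are given in free energy (low modes after Grimme, 1 atm), in the gas phase, at ωB97M-V/def2-TZVP//B3LYP-D3(BJ)/def2-SVP. For the two sides of the equation we get a reaction energy of 1.7 kcal/mol in free energy (low modes after Grimme, 1 atm) between the separate, relaxed molecules of the two sides at ωB97M-V/def2-TZVP//B3LYP-D3(BJ)/def2-SVP in the gas phase. The climb out of the ring comes out as a barrier of 32.1 kcal/mol in free energy (low modes after Grimme, 1 atm) above the reactant at its lowest located minimum at ωB97M-V/def2-TZVP//B3LYP-D3(BJ)/def2-SVP in the gas phase. Set against this number, the blind forecast of 32.0 kcal/mol for the barrier in free energy (low modes after Grimme, 1 atm) above the reactant at its lowest located minimum at ωB97M-V/def2-TZVP//B3LYP-D3(BJ)/def2-SVP in the gas phase was 0.1 kcal/mol too low, which counts as a hit.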